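Start with what the drawing gives you: `CCC[C:2](=O)[O:3]/[C:4](C)=[CH:6]\[C:9](C(F)(F)F)=[O:1]>>CCC[C:2](=O)[O:1]/[C:9](C(F)(F)F)=[CH:6]\[C:4](C)=[O:3]`. What sits on C2? A propyl chain and a carbonyl oxygen, and in the reactant C2 is bonded to O3. C4 carries a methyl group, and C9 carries the trifluoromethyl group. C6 stands between them, with a double bond to C4 on the left side of the arrow. Which bonds must change? O1-C2 forms and O3-C2 breaks. C9-C6 rises to a double bond, C4-O3 rises to a double bond, O1-C9 drops to a single bond and C6-C4 drops to a single bond.

As drawn, from left to right, this step is a 1,5-shift of an acyl group between the two oxygens of an enol ester of a 1,3-dicarbonyl compound.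

From the structures alone, what would you expect? The forecaster pictured O1 attacking C2. It reasoned that pyramidalizing C2 would cost the ester its conjugation. The forecaster thought the oxygen of a trifluoromethyl ketone would be electron-poor and a weak nucleophile. It expected both effects to push the barrier upward.

And the energy of the whole step? The forecaster expected two effects to compete. It reasoned that the product would lose some of the push-pull conjugation between O3 and the trifluoromethyl ketone. It reasoned as well that a trifluoromethyl group on a carbonyl carbon would be destabilizing and that turning C9 into an alkene carbon should relieve this. The forecaster judged that relief to outweigh the lost conjugation, so the product should lie below the reactant.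

Now fix your ground rules: energies are given in electronic energy at ωB97M-V/def2-TZVP//B3LYP-D3(BJ)/def2-SVP in the gas phase, unless something else is named, and a barrier is counted from the reactant at its lowest located minimum. How high is the saddle point? The calculation gives a 15.7 kcal/mol barrier in electronic energy above the reactant at its lowest located minimum at ωB97M-V/def2-TZVP//B3LYP-D3(BJ)/def2-SVP in the gas phase. The blind forecast of 29.0 kcal/mol for the barrier in electronic energy above the reactant at its lowest located minimum at ωB97M-V/def2-TZVP//B3LYP-D3(BJ)/def2-SVP in the gas phase came out 13.3 kcal/mol too high.

Where else can you start the count? The minimum at the reactant end of the path is a starting point of its own. From there you read a 14.5 kcal/mol barrier in electronic energy above the minimum at the reactant end of the path at ωB97M-V/def2-TZVP//B3LYP-D3(BJ)/def2-SVP in the gas phase.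

Next question: what does the level of theory do? Keeping the structures of the saddle point and of the minima on both sides as B3LYP-D3(BJ)/def2-SVP gave them, the barrier in electronic energy above the reactant at its lowest located minimum in the gas phase is 13.5 kcal/mol at B3LYP-D3(BJ)/def2-SVP, 13.0 kcal/mol at B3LYP/6-31G(d), 13.2 kcal/mol at B3LYP-D3(BJ)/def2-TZVP and 15.7 kcal/mol at ωB97M-V/def2-TZVP. Set each result against the level that supplied the geometry. Going from B3LYP-D3(BJ)/def2-SVP to B3LYP/6-31G(d)//B3LYP-D3(BJ)/def2-SVP, in electronic energy in the gas phase, moves the barrier, counted from the reactant at its lowest located minimum, by 0.5 kcal/mol, which counts as about the same. Likewise, going from B3LYP-D3(BJ)/def2-SVP to B3LYP-D3(BJ)/def2-TZVP//B3LYP-D3(BJ)/def2-SVP, in electronic energy in the gas phase, moves the barrier, counted from the reactant at its lowest located minimum, by 0.3 kcal/mol, which counts as about the same.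

And if you surround the molecule with a continuum? For acetonitrile, going from the gas phase to a conductor-like polarizable continuum model of acetonitrile at B3LYP-D3(BJ)/def2-SVP, in electronic energy, moves the barrier, counted from the reactant at its lowest located minimum, by 0.8 kcal/mol, which counts as about the same, and going from the gas phase to the SMD (solvation model based on density) continuum model of acetonitrile at B3LYP-D3(BJ)/def2-SVP, in electronic energy, moves the barrier, counted from the reactant at its lowest located minimum, by 0.4 kcal/mol, which counts as about the same. For toluene, going from the gas phase to a conductor-like polarizable continuum model of toluene at B3LYP-D3(BJ)/def2-SVP, in electronic energy, moves the barrier, counted from the reactant at its lowest located minimum, by 0.4 kcal/mol, which counts as about the same, and going from the gas phase to the SMD (solvation model based on density) continuum model of toluene at B3LYP-D3(BJ)/def2-SVP, in electronic energy, moves the barrier, counted from the reactant at its lowest located minimum, by 0.0 kcal/mol, which counts as about the same.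

Where does the step lead? The path ends with a reaction energy of -1.2 kcal/mol in electronic energy between the minima at the two ends of the path at ωB97M-V/def2-TZVP//B3LYP-D3(BJ)/def2-SVP in the gas phase. The geometry's own level gives a reaction energy of -0.8 kcal/mol in electronic energy between the minima at the two ends of the path at B3LYP-D3(BJ)/def2-SVP in the gas phase. The relaxed molecules show a reaction energy of -0.2 kcal/mol in electronic energy between the separate, relaxed molecules of the two sides at ωB97M-V/def2-TZVP//B3LYP-D3(BJ)/def2-SVP in the gas phase. The blind forecast of -3.0 kcal/mol for the reaction energy in electronic energy between the separate, relaxed molecules of the two sides at ωB97M-V/def2-TZVP//B3LYP-D3(BJ)/def2-SVP in the gas phase came out 2.8 kcal/mol too low.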